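The bonds to make and break can be read straight off the drawn reaction: `CCC[C:4]#[N+:1][S-:7].CNC(=O)[CH:2]=[CH2:6]>>CCC[C:4]1=[N:1][S:7][CH2:6][C@H:2]1C(=O)NC`. Two bonds form, C4-C2 and S7-C6. C4-N1 is a triple bond in the reactant and a double bond in the product, and C2-C6 drops to a single bond. Nothing is cut outright as drawn.

As drawn, from left to right, this step is a 1,3-dipolar cycloaddition of a nitrile sulfide to an alkene.

Now the partners, one at a time, starting with the nitrile sulfide, `CCC[C:4]#[N+:1][S-:7]`. Its reacting atoms make a chain of three: C4, N1, S7. C4 carries a propyl group, a plain chain of three carbons, and that is its one substituent. N1 has the formal positive charge and is bonded to C4 and S7, with no group of its own. S7 has the formal negative charge and is bonded to N1 alone.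

The alkene is `CNC(=O)[CH:2]=[CH2:6]`. Its two reacting atoms are C2 and C6. C6 is the methylene end and carries two hydrogens with no substituent. C2 carries one hydrogen and the carbonyl carbon of an amide group, and the amide nitrogen bears one hydrogen and one methyl group. So the one substituent of the alkene stands on C2, the carbon that is joined to C4 in the product.

The product is `CCC[C:4]1=[N:1][S:7][CH2:6][C@H:2]1C(=O)NC`, a five-membered ring. Going round it, the ring atoms are C4, N1, S7, C6 and C2. The ring keeps a double bond between C4 and N1, and S7 now has two neighbours, N1 and C6. The propyl group on C4 and the amide group on C2 end up on neighbouring ring carbons. C2 is now a stereocentre, drawn with one definite configuration, and C6 is a ring methylene between S7 and C2.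

In the calculation, the transition state of this step has the amide carbonyl group s-trans to the reacting C2-C6 double bond.

Counted from the complex of the two partners, the energies are electronic, at B3LYP-D3(BJ)/def2-SVP in the gas phase; how far a bond has come is measured by the share made of its change in Wiberg bond order from end to end of the path. The barrier comes to 10.1 kcal/mol, the reaction energy to -32.0 kcal/mol. The saddle point has C4-C2 at 2.25 Å (bond order 0.27) and S7-C6 at 2.62 Å (bond order 0.32). 30%: so far, on the mean, the two forming bonds have come at the saddle point; over 410 steps of the class, computed alike, the median is 27%, and the middle eight tenths run from 22% to 32%: this step lies inside that span. These steps split at their median reaction energy, -33.6 kcal/mol: the more downhill half has its saddle points at a median of 26%, the other half at 29%: in this class the bonds have come less far at the saddle points of the more downhill steps; this step is of the less downhill half. Over 87 classes computed alike the classes' saddle points lie at a median of 27% in the most downhill third of the classes, by their median reaction energies (-107.9 kcal/mol to -31.5 kcal/mol), of 39% in the middle third and of 51% in the third at the uphill end (-9.5 kcal/mol to +39.7 kcal/mol); this step's class, at -33.6 kcal/mol, stands in the first third; for related steps textbooks know this direction, the more downhill the earlier the saddle point, as the Hammond postulate. Eight of ten or more of the steps of this step's class keep within 5 points of its median; allow for as much on a next step of the class; less far the more downhill that next step is. On the same geometries the more reliable ωB97M-V/def2-TZVP gives this step a reaction energy of -40.3 kcal/mol. At ωB97M-V/def2-TZVP the median reaction energy for this step's class would be about -44 kcal/mol in place of -33.6 kcal/mol.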